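Which ring of atoms has to be watched in `C1CC1[N+:5](=[CH2:7])[O-:8].FC(F)[C:9]1=[CH:6]CCC1>>FC(F)[C@@:9]12CCC[C@@H:6]1[O:8][N:5](C1CC1)[CH2:7]2`? At the saddle point the reacting atoms form a ring of five atoms: C7, N5, O8, C6 and C9. The drawing settles what must change there. Two bonds form, C7-C9 and O8-C6. C7-N5 drops to a single bond, and C9-C6 drops to a single bond. The step drawn here, read from left to right, is a 1,3-dipolar cycloaddition of a nitrone to an alkene. The ring that holds the reacting double bond sits under the dipole's middle atom, and the group on that ring's reacting carbon points away from that atom.

A sceptic asks next where these structures come from. The saddle point and the minima on both sides were optimised at B3LYP-D3(BJ)/def2-SVP, and every other level here is a single point on those geometries. Two things remain open. How high is the barrier at each level? And how far does each number stand from the one at the geometry's own level? Before any energy can answer, the convention has to be fixed: the setting, unless another is named: electronic energy, B3LYP-D3(BJ)/def2-SVP, the gas phase, with a barrier measured from the separated molecules.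

What does the level of the optimisation itself say? The calculation finds a barrier of 8.2 kcal/mol in electronic energy above the separated molecules at B3LYP-D3(BJ)/def2-SVP in the gas phase. The first single point to check brings a barrier of 18.1 kcal/mol in electronic energy above the separated molecules at B3LYP/6-31G(d)//B3LYP-D3(BJ)/def2-SVP in the gas phase. The second comes out at a barrier of 18.3 kcal/mol in electronic energy above the separated molecules at B3LYP/def2-SVP//B3LYP-D3(BJ)/def2-SVP in the gas phase. The third answers with a barrier of 15.7 kcal/mol in electronic energy above the separated molecules at ωB97X-D/def2-TZVP//B3LYP-D3(BJ)/def2-SVP in the gas phase.

What has to be known about the two ends of the step? The level of the optimisation yields a -35.4 kcal/mol reaction energy in electronic energy between the separate, relaxed molecules of the two sides at B3LYP-D3(BJ)/def2-SVP in the gas phase. The first single point brings a -28.5 kcal/mol reaction energy in electronic energy between the separate, relaxed molecules of the two sides at B3LYP/6-31G(d)//B3LYP-D3(BJ)/def2-SVP in the gas phase. The second gives a -27.5 kcal/mol reaction energy in electronic energy between the separate, relaxed molecules of the two sides at B3LYP/def2-SVP//B3LYP-D3(BJ)/def2-SVP in the gas phase. The third answers with a -35.1 kcal/mol reaction energy in electronic energy between the separate, relaxed molecules of the two sides at ωB97X-D/def2-TZVP//B3LYP-D3(BJ)/def2-SVP in the gas phase.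

Now the second question, taken in the same order: how large is each shift against the geometry's own level? For the first single point, in electronic energy in the gas phase, the change from B3LYP-D3(BJ)/def2-SVP to B3LYP/6-31G(d)//B3LYP-D3(BJ)/def2-SVP raises the barrier, counted from the separated molecules, by 9.9 kcal/mol. The dispersion term needs its own check, and here at B3LYP-D3(BJ)/def2-SVP, in electronic energy, the D3(BJ) dispersion term lowers the barrier, counted from the separated molecules, by 10.1 kcal/mol. For the last single point, in electronic energy in the gas phase, the change from B3LYP-D3(BJ)/def2-SVP to ωB97X-D/def2-TZVP//B3LYP-D3(BJ)/def2-SVP raises the barrier, counted from the separated molecules, by 7.5 kcal/mol.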